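Note to self, groups before anything else, read off `C[C:2](/[CH:3]=[C:8](/c1ccc(Cl)cc1)[CH:6]=[CH2:5])=[C:4]=O>>C[C:2]1=[CH:3][C:8](c2ccc(Cl)cc2)=[CH:6][CH2:5][C:4]1=O`: C4 is the ketene carbon, bonded to the oxygen and to C2; its neighbour C2 carries a methyl group; and C5 is a methylene end, bonded to C6 and two hydrogens.

The step drawn here, read from left to right, is a six-electron ring closure of a dienylketene to a cyclohexa-2,4-dienone.

The left-hand molecule is an open chain. Its ketene unit has C2 double-bonded to C4 and C4 double-bonded to oxygen, and C2 links this unit to a diene that runs C3, C8, C6, C5. Inside that diene, C8 carries a para-chlorophenyl group, while C3 and C6 carry one hydrogen each. The diene's double bonds are C3-C8 and C6-C5, with the single bond C8-C6 between them.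

The right-hand molecule is a ketone built on a six-membered ring of carbons. Its ring runs C4, C5, C6, C8, C3, C2 and back to C4.

The new bond is C4-C5, and it closes that ring. The drawing marks no bond as broken. C4-C2 drops to a single bond. C3-C8 drops to a single bond, and C6-C5 drops to a single bond as well. C2-C3 rises to a double bond, and C8-C6 rises to a double bond.

On the product side, the carbonyl carbon C4 has two ring neighbours: C2, with its methyl group, and C5, now a ring methylene bonded to C4 and C6.

Each reaction energy is taken between the minima at the two ends of the path; the two levels differ in how the energy is computed, not in the structures: the geometries are those of B3LYP-D3(BJ)/def2-SVP; electronic energies in the gas phase are used throughout.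

The reaction energy of this step is -33.1 kcal/mol at B3LYP-D3(BJ)/def2-SVP, -30.2 kcal/mol at B3LYP-D3(BJ)/def2-TZVP: a shift of +2.9 kcal/mol.

For this class (67 counted steps), shifts run from +2.2 kcal/mol to +3.1 kcal/mol in eight cases of ten, with a median of +2.7 kcal/mol; this step, one of those counted, lies inside that span.

Given a further step of the class, its reaction energy at B3LYP-D3(BJ)/def2-SVP plus 2.7 kcal/mol stands for the one at B3LYP-D3(BJ)/def2-TZVP; 0.5 kcal/mol is the margin, as far as that span reaches from the median; what the margin covers is the shift's spread among the counted steps, not the error of either level.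

This step by the rule: -33.1 kcal/mol plus 2.7 kcal/mol comes to -30.4 kcal/mol, where B3LYP-D3(BJ)/def2-TZVP gives -30.2 kcal/mol; the two values lie 0.2 kcal/mol apart, inside the margin.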